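`C/[N+:5]([CH2-:8])=[CH:6]/C#N.O=[N+]([O-])[CH:7]=[CH2:1]`

Let us put the bond changes on the board. C6-C1 forms and C8-C7 forms; those are the two new carbon-carbon bonds. C1-C7, drawn double in the alkene, drops to a single bond, and so does N5-C6. The partners are `C/[N+:5]([CH2-:8])=[CH:6]/C#N`, with its methylene end C8 and its cyano-bearing carbon C6 on either side of N5, and `O=[N+]([O-])[CH:7]=[CH2:1]`, where C7 carries the nitro group and C1 is the free methylene end. C6 goes to C1 and C8 goes to C7, so a ring closes, and we arrive at `C[N:5]1[CH2:8][C@H:7]([N+](=O)[O-])[CH2:1][C@@H:6]1C#N`. That ring, as drawn, has five members: one nitrogen and four carbons. The nitro group and the cyano group end up on ring carbons separated by the methylene carbon. The arrangement we follow is the exo one.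

What do we want to know? Where along the path does the transition state lie? How high is it? Does anything interrupt the path between the two ends? And how does each new bond stand at the points we stop at?

We need conventions in place: bond orders are Wiberg bond orders in the IAO basis, and energies are given in electronic energy at B3LYP-D3(BJ)/def2-SVP in the gas phase, unless something else is named, and a barrier is counted from the complex of the two partners.

We start at the reactant end and look at the two gaps between the partners, the one from C6 to C1 and the one from C8 to C7. In the calculation, at 2% of the stretch of the path in which the bonds change the electronic energy at B3LYP-D3(BJ)/def2-SVP in the gas phase is 0.6 kcal/mol above the complex of the two partners, with C6-C1 at 2.73 Å (bond order 0.11), C8-C7 at 2.81 Å (0.08).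

Now the location of the top. Walking on, we find that the transition state comes at 30% of the stretch of the path in which the bonds change. As a verdict on its character, judged by how far the bond changes have come, the transition state is early.

Next we stop near the middle of the stretch and look at the same two contacts again, together with the energy, and we leave it to everyone at the board to set these values against those of the previous stop. The computed path shows that at 50% of the stretch of the path in which the bonds change the electronic energy at B3LYP-D3(BJ)/def2-SVP in the gas phase is 1.0 kcal/mol below the complex of the two partners, with C6-C1 at 2.15 Å (bond order 0.51), C8-C7 at 2.31 Å (0.38).

For each new bond we can also ask where its own midpoint lies. For one of them, C6-C1 reaches half of its change at 49% of the stretch of the path in which the bonds change. For the other, C8-C7 reaches half of its change at 59% of that stretch.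

Is there a resting place anywhere between the complex and the ring? On that question, the path runs in one stage.

What remains is the height of the top itself. Along the path we have just walked, the calculation gives a barrier in electronic energy above the complex of the two partners at B3LYP-D3(BJ)/def2-SVP in the gas phase that comes to 1.8 kcal/mol. Re-evaluating the energy on the same geometries yields a barrier in electronic energy above the complex of the two partners at ωB97M-V/def2-TZVP//B3LYP-D3(BJ)/def2-SVP in the gas phase that comes to 3.0 kcal/mol.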